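`CC(C)[N:5]=[N+:2]=[N-:4].COC[C:1]#[N:8]`

An isopropyl group sits on N5, the substituted end of the azide chain of N5, N2 and N4 in `CC(C)[N:5]=[N+:2]=[N-:4]`, and a methoxymethyl group sits on C1, the carbon of the cyano group in `COC[C:1]#[N:8]`. As drawn, N2 carries a formal positive charge and N4 a formal negative charge, while N8 is the cyano nitrogen, joined to C1 by a triple bond. The reaction as drawn is `CC(C)[N:5]=[N+:2]=[N-:4].COC[C:1]#[N:8]>>COC[c:1]1[n:5](C(C)C)[n:2][n:4][n:8]1`. As drawn, from left to right, this step is a 1,3-dipolar cycloaddition of an organic azide to a cyano group. Two bonds form: N5-C1 joins the substituted azide nitrogen to the cyano carbon, and N4-N8 joins the unsubstituted azide end to the cyano nitrogen. The azide supplies three atoms to the new ring and the cyano group supplies two. The product `COC[c:1]1[n:8][n:4][n:2][n:5]1C(C)C` is a tetrazole, a five-membered ring of one carbon and four nitrogens with no formal charges as drawn. C1-N8, a triple bond in the reactant, and N5-N2 and N2-N4, double bonds in the reactant, are ring bonds in this product, where the neighbouring ring atoms C1 and N5 bear the methoxymethyl and isopropyl groups. Geometries from B3LYP-D3(BJ)/def2-SVP; on them electronic energies in the gas phase, barriers from the separated molecules. The barrier of this step: 16.1 kcal/mol at B3LYP-D3(BJ)/def2-SVP; 22.4 kcal/mol at ωB97M-V/def2-TZVP; the move, +6.3 kcal/mol. In its class the 31 steps computed alike have a median move of +5.5 kcal/mol; the middle eight tenths reach from +4.8 kcal/mol to +8.6 kcal/mol: this step lies inside that span. The class's median added to the barrier at B3LYP-D3(BJ)/def2-SVP estimates the barrier at ωB97M-V/def2-TZVP for a next step computed alike, 3.1 kcal/mol being the allowance: the sum lay that near in eight of ten or more of the steps counted. With nothing added this step's barriers at B3LYP-D3(BJ)/def2-SVP and at ωB97M-V/def2-TZVP lie 6.3 kcal/mol apart; the sum with the median, 21.6 kcal/mol, is 0.8 kcal/mol off, within the allowance. The 31 steps counted do not include this step.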